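`FC(F)(F)[C:8]#[N+:6][S-:7].C/[CH:2]=[N:3]/c1ccc(Cl)cc1`

One atom separates the two reactions: the group on C8 carries three fluorines in the trifluoromethyl member, and two fluorines and a hydrogen in the difluoromethyl member. The two sulfur-bearing partners are `FC(F)(F)C#[N+][S-]` and `FC(F)C#[N+][S-]`, and each meets the same imine, `C/C=N/c1ccc(Cl)cc1`.

Drawn out with labels, the trifluoromethyl reaction is `FC(F)(F)[C:8]#[N+:6][S-:7].C/[CH:2]=[N:3]/c1ccc(Cl)cc1>>C[C@H:2]1[S:7][N:6]=[C:8](C(F)(F)F)[N:3]1c1ccc(Cl)cc1`. In the product C8 is bonded to N3 and S7 is bonded to C2, and the ring runs through C2, S7, N6, C8 and N3. C8-N3 forms, S7-C2 forms, C8-N6 drops to a double bond, and N3-C2 drops to a single bond. The varied group sits directly on C8, an atom that gains a bond. S7 lies two bonds away from C8, through N6.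

What does the swap of one fluorine do to the barrier? And at the transition state, does the change show at the bond on C8, at S7-C2, or at both?

The barrier comes next. Energies are given in electronic energy at ωB97M-V/def2-TZVP//B3LYP-D3(BJ)/def2-SVP in the gas phase, unless something else is named, and a barrier is counted from the separated molecules. For this pair, going from the difluoromethyl member to the trifluoromethyl member lowers the barrier in electronic energy above the separated molecules at ωB97M-V/def2-TZVP//B3LYP-D3(BJ)/def2-SVP in the gas phase by 1.1 kcal/mol, from -0.9 kcal/mol to -2.0 kcal/mol.

Where do the two saddle points stand on the path from reactants to product? The transition state is early in both members.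

The group stands on C8. The bond to ask about now is C8-N3, the new bond at the very atom that carries the change. For what comes now, bond orders are Wiberg bond orders in the IAO basis, at B3LYP-D3(BJ)/def2-SVP. The optimised structures have C8-N3 at 1.98 Å and S7-C2 at 3.17 Å at the transition state of the trifluoromethyl member, and C8-N3 at 1.99 Å and S7-C2 at 2.95 Å at the transition state of the difluoromethyl member. The two members are about the same in the C8-N3 distance and the mean share of their change in bond order that the two forming bonds have made, all at the transition state.

That leaves the bond at the other end of the partner. How does S7-C2 stand in the two structures? S7-C2 at the transition state of the difluoromethyl member, 2.95 Å, is shorter than that bond at the transition state of the trifluoromethyl member, 3.17 Å. Within the trifluoromethyl member, the two new bonds can also be set against each other: C8-N3 is further along than S7-C2 at the transition state of the trifluoromethyl member.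

How evenly do the two new bonds grow in each structure? The synchronicity at the transition state of the trifluoromethyl member, 0.58, is smaller than that at the transition state of the difluoromethyl member, 0.76.

Where does the step end? Both reactions close on the same ring, and the products differ in the group on the carbon between N3 and N6. The reaction energy in electronic energy between the separate, relaxed molecules of the two sides at ωB97M-V/def2-TZVP//B3LYP-D3(BJ)/def2-SVP in the gas phase for the difluoromethyl member, -53.0 kcal/mol, and that for the trifluoromethyl member, -53.9 kcal/mol, are about the same.

Does the S7-C2 distance at the transition state go along with the barrier here?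

In this pair the lower barrier in electronic energy above the separated molecules at ωB97M-V/def2-TZVP//B3LYP-D3(BJ)/def2-SVP in the gas phase goes with the longer S7-C2 distance at the transition state.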